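Notes for later, on one step. Start at the reactant end, with every bond as drawn on the left of the arrow: `c1ccc([C:7]#[N+:4][S-:5])cc1.C/[CH:3]=[CH:1]\C=O>>C[C@@H:3]1[S:5][N:4]=[C:7](c2ccccc2)[C@@H:1]1C=O`. As drawn, from left to right, this step is a 1,3-dipolar cycloaddition of a nitrile sulfide to an alkene.

Read the left side atom by atom. In the nitrile sulfide, a phenyl ring is attached to C7, C7 is triply bonded to N4, and N4 is bonded to S5, which stands at the end of the chain. The formal plus charge is on N4 and the formal minus charge is on S5. In the alkene, C1 and C3 share a double bond. C3 carries a methyl group and one hydrogen, and C1 carries one hydrogen and the carbonyl group.

Now the right side. Two bonds form: C7-C1 and S5-C3. C1-C3 drops to a single bond. C7-N4 is drawn triple on the left and double on the right. S5 now has two bonds, one to N4 and one to C3, and the right side carries no formal charges. C1 is bonded to C7, C3, the carbonyl carbon and its hydrogen. The phenyl ring is still attached to C7, and the methyl group is still attached to C3. As drawn, the product holds a five-membered ring of one sulfur, one nitrogen and three carbons. C3 and C1 are stereocentres on the right side as drawn.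

Conventions for everything from here on. Unless something else is named, an energy here is an electronic energy at B3LYP-D3(BJ)/def2-SVP in the gas phase and a barrier is counted from the complex of the two partners. Charges are IAO charges and bond orders are Wiberg bond orders in the IAO basis.

The path runs in one stage. Where does the transition state lie? The transition state comes at 49% of the stretch of the path in which the bonds change. Is that early or late? Early or late is judged here by the bond orders: on average the two forming bonds have come 34% of their way at the transition state (early under 40%, late over 60%), which makes it early; the place on the way, in per cent of the stretch, is a second measure. The transition state is s-trans: the carbonyl group on C1 has its oxygen on the side of its bond to C1 away from C1-C3.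

How high is it? The climb comes out as a 14.9 kcal/mol barrier in electronic energy above the complex of the two partners at B3LYP-D3(BJ)/def2-SVP in the gas phase, beside a 15.4 kcal/mol barrier in electronic energy above the complex of the two partners at ωB97M-V/def2-TZVP//B3LYP-D3(BJ)/def2-SVP in the gas phase.

What do C7-C1 and S5-C3 look like around the transition state? At 50% of the stretch of the path in which the bonds change, the electronic energy at B3LYP-D3(BJ)/def2-SVP in the gas phase is 14.9 kcal/mol above the complex of the two partners, with C7-C1 at 2.28 Å (bond order 0.27), S5-C3 at 2.47 Å (0.41).

Next stop, the same two bonds, C7-C1 and S5-C3: at 100% of that stretch the energy is -15.0 kcal/mol, with C7-C1 at 1.60 Å (bond order 0.91), S5-C3 at 1.98 Å (0.90).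

From the point at 100% of that stretch the energy has 11.8 kcal/mol yet to fall to the minimum at the product end of the path. The step has a reaction energy that comes to -26.8 kcal/mol in electronic energy between the minima at the two ends of the path at B3LYP-D3(BJ)/def2-SVP in the gas phase. This step's reaction energy is better taken from ωB97M-V/def2-TZVP, which on the same geometries gives -38.4 kcal/mol.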